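What does it take for this molecule to get across `CC[C:3](=O)[O:8]/[C:4](C)=[N:2]/C(C)(C)C>>CC[C:3](=O)[N:2](C(C)(C)C)[C:4](C)=[O:8]`, and what does its transition state look like?

The forecaster thought at once of an acyl group on the move within one molecule. It reasoned that the lone pair on N2 would attack C3 and that O8 would part from C3.

Let us read the drawing with the same care, as you would at your desk. As drawn, from left to right, this step is a Mumm rearrangement. In the reactant, C3 carries the ethyl group and a doubly bonded oxygen, and it is joined to O8. O8 is joined to C4, C4 carries a methyl group, and C4 is doubly bonded to N2, which bears the tert-butyl group. Going to the product, N2-C3 forms and O8-C3 breaks. C4-O8 rises to a double bond and C4-N2 drops to a single bond, so the oxygen that left C3 stays on C4 as a carbonyl oxygen.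

The forecaster pictured C3, O8, C4 and N2 held in one cyclic arrangement at the transition state. It argued that this arrangement would cost energy and that the tert-butyl group on N2 would hinder the approach of C3. The forecaster reasoned that these two costs should set the height of the barrier. The forecaster judged that the nucleophilic N2 on one side and those costs on the other should balance in a central transition state. It expected N2-C3 to be the shorter of the two partial bonds there.

Now take the calculation, one item at a time. Start with the bond that must break. The optimised reactant has O8-C3 at 1.38 Å at the reactant end of the path, and the saddle point has O8-C3 at 1.71 Å at the transition state. The forecast of 1.95 Å for O8-C3 was 0.24 Å too long.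

Turn to the bond that must form. The product has N2-C3 at 1.45 Å at the product end of the path. The saddle point has N2-C3 at 1.90 Å at the transition state. The forecast of 1.82 Å for N2-C3 was 0.08 Å too short, which counts as a hit. But the guess that N2-C3 would be the shorter of the two partial bonds does not hold: it is the longer one.

You also asked what the transition state looks like. Charges are IAO charges and bond orders are Wiberg bond orders in the IAO basis, at B3LYP-D3(BJ)/def2-SVP. With those in hand, the saddle point shows a bond order of 0.42 for N2-C3 at the transition state and a bond order of 0.52 for O8-C3. Around C4 it shows a bond order of 1.27 for C4-O8 and a bond order of 1.58 for C4-N2. N2-C3 has covered 43% of the way to its product bond order, and O8-C3 has covered 48% of the way to its product bond order. O8-C3 and N2-C3 are about equally far along at the transition state. On average the two forming and breaking bonds stand at 46% of their change in bond order at the transition state. The blind forecast that the transition state would be central holds: the transition state is central. The path has a single stage.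

Two atoms deserve a look for their charges. The path opens with a charge of -0.34 e on O8 at the reactant end of the path and reaches a charge of -0.43 e on O8 at the transition state. N2 comes next. The path opens with a charge of -0.34 e on N2 at the reactant end of the path and reaches a charge of -0.29 e on N2 at the transition state.

That leaves the energies, which you asked about at the start. Energies are given in free energy (low modes after Grimme, 1 M) at ωB97M-V/def2-TZVP//B3LYP-D3(BJ)/def2-SVP in the gas phase and a barrier is counted from the minimum at the reactant end of the path, unless something else is named. The step as a whole comes to a -7.4 kcal/mol reaction energy in free energy (low modes after Grimme, 1 M) between the minima at the two ends of the path at ωB97M-V/def2-TZVP//B3LYP-D3(BJ)/def2-SVP in the gas phase. For the climb itself, with the saddle point and the minima on both sides kept as optimised at B3LYP-D3(BJ)/def2-SVP, the barrier in free energy (low modes after Grimme, 1 M) above the minimum at the reactant end of the path in the gas phase comes to 14.2 kcal/mol at B3LYP-D3(BJ)/def2-SVP, 17.5 kcal/mol at M06-2X/def2-TZVP, 14.2 kcal/mol at ωB97X-D/6-311+G(d,p), 15.1 kcal/mol at ωB97X-D/def2-SVP and 14.8 kcal/mol at ωB97M-V/def2-TZVP. The blind forecast of 27.0 kcal/mol for the barrier in free energy (low modes after Grimme, 1 M) above the minimum at the reactant end of the path at ωB97M-V/def2-TZVP//B3LYP-D3(BJ)/def2-SVP in the gas phase was 12.2 kcal/mol too high.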